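Student: How close can somebody get to the saddle point of this nitroso shift when only the drawings are at hand?

Let us begin with what the forecaster could see. It had the reactant `C/[N:4]=[C:7](\N)[CH2:1][N:9]=O` and the product `C[N:4]([N:9]=O)[C:7](N)=[CH2:1]`, the list of bonds that change, and the method that was going to be applied. It had no energy, no distance and no bond order. The drawings already say a good deal. In the reactant the nitroso nitrogen N9 sits on the methylene carbon C1, and C1 is joined to the amidine carbon C7, which carries an amino group and a double bond to N4. N4 bears the methyl group. In the product N9 sits on N4. The bond N9-N4 forms and C1-N9 breaks. Along the chain, C1-C7 rises to a double bond and C7-N4 drops to a single bond. The reacting atoms C1, C7, N4 and N9 make a ring of four atoms at the transition state.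

From this the forecaster reasoned that the nitroso group would pass from one end of the chain of three atoms to the other in a single act, bound to both ends on the way. It reasoned that a shift through so small a ring should be costly. The forecaster argued that the lone pair on the migrating nitrogen should ease the passage, and that the cost should stay below that of simply pulling the carbon-nitrogen bond apart. The forecaster thought the product would be the more stable side, so that the transition state should not be late. It mistakenly saw the ring as symmetric, though N9 bridges a carbon and a nitrogen, and so reasoned that the saddle point should be central. Both partial bonds were expected to be long and alike in length. The forecaster pictured the bridging nitrogen still leaning toward its origin, so that the breaking bond should be the shorter of the two.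

Now to the calculation, starting with geometry. On the way from reactant to product the path runs in one stage, and the saddle point carries a single imaginary frequency of 201i cm-1. For the new bond, the optimised structure has an N9-N4 distance of 1.95 Å at the transition state, on its way to an N9-N4 distance of 1.34 Å at the product end of the path. On that distance, the blind forecast of 2.10 Å for N9-N4 at the transition state is 0.15 Å longer than the calculated value and counts as a hit. The bond to carbon starts from a C1-N9 distance of 1.48 Å at the reactant end of the path and stands at the saddle point with a C1-N9 distance of 2.28 Å at the transition state. The forecast of 2.00 Å for C1-N9 is 0.28 Å shorter than the calculated value. The two partial bonds are thus less alike in length than forecast. The guess that the breaking bond would be the shorter of the two does not hold.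

The next question is how far the bonding has changed there. A word on definitions: charges are IAO charges and bond orders are Wiberg bond orders in the IAO basis, at B3LYP-D3(BJ)/def2-SVP. For the two bonds to the migrating nitrogen, N9-N4 has covered 39% of the way to its product bond order at the transition state, and C1-N9 has covered 61% of the way to its product bond order. The chain shows C1-C7 with a bond order of 1.29 and C7-N4 with a bond order of 1.37. Over the two bonds to N9, on average the two forming and breaking bonds stand at 50% of their change in bond order. As to where the saddle point lies along the path, the blind forecast that the transition state would be central holds: the saddle point is central.

What remains is the height of the climb. The convention comes before the number: energies are given in electronic energy at ωB97M-V/def2-TZVP//B3LYP-D3(BJ)/def2-SVP in the gas phase, unless something else is named, and a barrier is counted from the minimum at the reactant end of the path. Between the two minima the computation finds a reaction energy in electronic energy between the minima at the two ends of the path at ωB97M-V/def2-TZVP//B3LYP-D3(BJ)/def2-SVP in the gas phase that comes to 1.5 kcal/mol. At this level the computation puts the two sides too close together to settle which is the more stable, though the sign is opposite to the one forecast. For the climb itself it arrives at a barrier in electronic energy above the minimum at the reactant end of the path at ωB97M-V/def2-TZVP//B3LYP-D3(BJ)/def2-SVP in the gas phase that comes to 38.2 kcal/mol. Set against this number, the blind forecast of 32.0 kcal/mol for the barrier in electronic energy above the minimum at the reactant end of the path at ωB97M-V/def2-TZVP//B3LYP-D3(BJ)/def2-SVP in the gas phase lies 6.2 kcal/mol under the calculated value.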